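Let us put both reactions on the board and read the structures as drawn. The amino member is `C/[CH:1]=[C:9](/C)N.N[CH2:6][CH:8]=O>>C[C@H:1]([C@:9](C)(N)[CH:8]=O)[CH2:6]N`, the methyl member is `C/[CH:1]=[C:9](/C)N.C[CH2:6][CH:8]=O>>C[CH:1]([C:9](C)(N)[CH:8]=O)[CH2:6]C`. The enamine `C/[CH:1]=[C:9](/C)N` is common to both: C1 bears a methyl group and a hydrogen, C9 bears a methyl group and an amino group. The aldehyde is what varies, `N[CH2:6][CH:8]=O` against `C[CH2:6][CH:8]=O`. The formyl carbon C8 is bonded to the methylene carbon C6, and C6 bears either an amino group or a methyl group. The varied group therefore sits directly on a reacting atom, one that both gives up a bond and takes one.

Comparing the two sides, C6-C1 forms, C8-C9 forms and C6-C8 breaks, while C9-C1 drops to a single bond. The formyl group is bonded to C9 in the product, and C6 with its substituent to C1. At the transition state the reacting atoms form a ring of four atoms.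

What would one say with only the structures in hand? The forecaster pictured C6 at the saddle point as a carbon with a partly emptied p orbital. It reasoned that a nitrogen lone pair next to that carbon would donate into the orbital and would give iminium-like stabilisation. The forecaster assumed that the separate reactants would gain little from the amino group, so that its effect should show up in the barrier. A methyl group was thought to stabilise a partial positive charge only weakly. The forecaster expected the amino member to have the lower barrier, with a noticeable gap between the two.

Before any energy goes on the board, our convention: energies are given in electronic energy at B3LYP-D3/TZVP in the gas phase, unless something else is named, and a barrier is counted from the separate reactants, each as the data set optimised it on its own. The energies are the RGD1 data set's own, at B3LYP-D3/TZVP; the set assigned each saddle point to its reaction with a trained classifier and reports no path followed from any of them at a DFT level; bond orders and charges are ours, at B3LYP-D3(BJ)/def2-SVP on the data set's geometries. The blind forecast that the amino member would have the lower barrier holds: the barrier in electronic energy at B3LYP-D3/TZVP in the gas phase (above the separate reactants, each as the data set optimised it on its own) for the methyl member, 66.3 kcal/mol, is higher than that for the amino member, 62.9 kcal/mol. As for the size of the difference, the blind forecast of 6.0 kcal/mol for the gap by which the amino member would lie below the other, both barriers taken in electronic energy at B3LYP-D3/TZVP in the gas phase (above the separate reactants, each as the data set optimised it on its own), came out 2.6 kcal/mol too large. Written from one member to the other, the barrier in electronic energy at B3LYP-D3/TZVP in the gas phase (above the separate reactants, each as the data set optimised it on its own) of the amino member lies 3.4 kcal/mol below that of the methyl member.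

Now we look at each saddle point, and for that we need a yardstick: the bond orders are of Wiberg's kind, in the IAO basis, at B3LYP-D3(BJ)/def2-SVP on the data set's geometries. The varied group stands on C6. The bond we ask about next is C6-C8: C6-C8 has made 55% of its change in bond order at the transition state of the amino member, and C6-C8 has made 50% of its change in bond order at the transition state of the methyl member.

Within the amino member, at the transition state of the amino member, C8-C9 is further along than C6-C8, and at the transition state of the amino member, C6-C1 is less advanced than C6-C8. Within the methyl member, at the transition state of the methyl member, C6-C8 is less advanced than C8-C9, and at the transition state of the methyl member, C8-C9 is further along than C6-C1.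

Setting the two side by side on everything else, the two members are about the same in the mean share of their change in bond order that the three forming and breaking bonds have made, the share of its change in bond order that C6-C1 has made, the share of its change in bond order that C8-C9 has made and the synchronicity, all at the transition state. On the position of the saddle point, the transition state is central in both members.

That leaves the product side of the step, where the reaction energy in electronic energy at B3LYP-D3/TZVP in the gas phase (between the molecules of the two sides, each as the data set optimised it on its own) for the amino member, -15.8 kcal/mol, is lower than that for the methyl member, -11.8 kcal/mol.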